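Which way round does the alkyne add across the nitrone, and how high is the barrier on each of the two paths? The nitrone is `C=CC[N+:4](=[CH2:6])[O-:2]`. Its nitrogen N4 carries an allyl group and a formal positive charge. N4 is also bonded to O2, which has a formal negative charge, and double-bonded to C6, a methylene end with two hydrogens and no substituent. The alkyne is `COB(OC)[C:5]#[CH:8]`. Its triple bond joins C5, which bears a boron atom with two methoxy groups, to C8, which bears a single hydrogen.

Two new bonds form on each path, and they close a five-membered ring of N4, C6, the two alkyne carbons and O2. The fork lies in which alkyne carbon goes to which end of the nitrone. The path named substituted carbon at oxygen is drawn `C=CC[N+:4](=[CH2:6])[O-:2].COB(OC)[C:5]#[CH:8]>>C=CC[N:4]1[CH2:6][CH:8]=[C:5](B(OC)OC)[O:2]1`. Here C6-C8 forms and O2-C5 forms, and the boron-bearing carbon ends up bonded to oxygen. The path named substituted carbon at carbon is drawn `C=CC[N+:4](=[CH2:6])[O-:2].COB(OC)[C:5]#[CH:8]>>C=CC[N:4]1[CH2:6][C:5](B(OC)OC)=[CH:8][O:2]1`. Here C6-C5 forms and O2-C8 forms, and the boron-bearing carbon ends up bonded to the methylene carbon. On both paths C6-N4 drops to a single bond and C5-C8 drops from a triple to a double bond.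

The forecaster reasoned that the empty p orbital on boron would conjugate with the triple bond. It reasoned that a nucleophile would attack C8, the electron-poor end of the alkyne. The forecaster thought that O2 would act as the nucleophilic end of the dipole and C6 as its electrophilic end. The forecaster argued that matching these ends would put O2 onto C8 and C6 onto C5. Putting O2 on C5 should be a mismatch that costs energy. The forecaster expected that the substituted carbon at carbon path would have the lower barrier, and that the gap would be a clear one.

The level is ωB97M-V/def2-TZVP//B3LYP-D3(BJ)/def2-SVP in the gas phase, the energies are given in electronic energy and a barrier is counted from the separated molecules, unless something else is named. The blind forecast that the substituted carbon at carbon path would have the lower barrier does not hold: the barrier in electronic energy above the separated molecules at ωB97M-V/def2-TZVP//B3LYP-D3(BJ)/def2-SVP in the gas phase on the substituted carbon at carbon path, 10.1 kcal/mol, is higher than that on the substituted carbon at oxygen path, 8.1 kcal/mol. On the size of the gap, the blind forecast of 2.5 kcal/mol for the gap by which the substituted carbon at carbon path would lie below the other, both barriers taken in electronic energy above the separated molecules at ωB97M-V/def2-TZVP//B3LYP-D3(BJ)/def2-SVP in the gas phase, came out 4.5 kcal/mol too large. The barrier in electronic energy above the separated molecules at ωB97M-V/def2-TZVP//B3LYP-D3(BJ)/def2-SVP in the gas phase of the substituted carbon at oxygen path lies 2.0 kcal/mol below that of the substituted carbon at carbon path, and the substituted carbon at oxygen path is favoured over the substituted carbon at carbon path, of the paths computed. For the two ring products, the reaction energy in electronic energy between the separate, relaxed molecules of the two sides at ωB97M-V/def2-TZVP//B3LYP-D3(BJ)/def2-SVP in the gas phase on the substituted carbon at carbon path, -48.9 kcal/mol, is lower than that on the substituted carbon at oxygen path, -46.2 kcal/mol.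

Turning to the transition states, bond orders are Wiberg bond orders in the IAO basis and charges are IAO charges, at B3LYP-D3(BJ)/def2-SVP. The transition state is early in both paths, and the two paths are about the same in the mean share of their change in bond order that the two forming bonds have made and the charge on C6, all at the transition state.

How evenly do the two new bonds form on each path? The synchronicity at the transition state of the substituted carbon at carbon path, 0.90, is larger than that at the transition state of the substituted carbon at oxygen path, 0.63. Within the pair of new bonds on the path with boron at the oxygen-bound carbon, C6-C8 is further along than O2-C5 at the transition state of the substituted carbon at oxygen path.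

How is the charge spread over the reacting atoms? The charge on O2 at the transition state of the substituted carbon at carbon path, -0.40 e, is more positive than that at the transition state of the substituted carbon at oxygen path, -0.43 e. The alkyne carbons carry -0.24 e on C5 at the transition state of the substituted carbon at carbon path and -0.09 e on C8. The other path has -0.21 e on C8 at the transition state of the substituted carbon at oxygen path and -0.11 e on C5.

Finally, the barrier in electronic energy above the separated molecules at B3LYP-D3(BJ)/def2-SVP in the gas phase on the substituted carbon at carbon path, 5.2 kcal/mol, is higher than that on the substituted carbon at oxygen path, 0.7 kcal/mol.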